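In `O=[C:9]1[CH2:7][C:6](c2cccc(F)c2)=[C:8](Cl)[CH2:2][O:5]1>>O=[C:9]=[O:5].Fc1cccc([C:6](=[CH2:7])[C:8](Cl)=[CH2:2])c1` two bonds have to break, C7-C9 and C2-O5. Every other change is a change of order between atoms that are already joined. C7-C6 rises to a double bond. C8-C2 rises to a double bond. O5-C9 rises to a double bond. C6-C8 drops to a single bond.

The starting material, `O=[C:9]1[CH2:7][C:6](c2cccc(F)c2)=[C:8](Cl)[CH2:2][O:5]1`, is a six-membered lactone, and it pays to walk round the ring. C9 carries the carbonyl oxygen and is bonded to the ring oxygen O5 and to the methylene carbon C7. C7 is bonded to C6. C6 carries the fluorophenyl group, with the fluorine meta to the link, and is double bonded to C8. C8 carries the chlorine and is bonded to the methylene carbon C2, which is bonded to O5. C7-C9 is a carbon-carbon single bond next to the carbonyl, and C2-O5 is a carbon-oxygen single bond at the ester oxygen.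

The two cuts lift C9 out of the ring with its carbonyl oxygen and O5, and that fragment leaves as carbon dioxide, `O=C=O`. The four carbons left behind, C7, C6, C8 and C2, make an open chain, the diene `[CH2:2]=[C:8](Cl)[C:6](=[CH2:7])c1cccc(F)c1`, with a methylene end at C7 and another at C2. The chlorine stays on C8 and the fluorophenyl group stays on C6. Each methylene carbon keeps both its hydrogens, so no hydrogen moves anywhere in this reaction. One carbon-carbon double bond in the ring becomes two in the open chain, one molecule becomes two, and the ring is gone.

How high is the barrier to this step?

Each number in a solvent rests on single points at the gas-phase geometries, in electronic energy at B3LYP-D3(BJ)/def2-SVP, and is set against the gas phase; the barrier is counted from the minimum at the reactant end of the path; up to 0.5 kcal/mol counts as about the same.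

The calculation gives a barrier of 39.3 kcal/mol in the gas phase.

With the conductor-like model, acetonitrile lowers the barrier by 2.0 kcal/mol; toluene lowers it by 1.0 kcal/mol.

With SMD, acetonitrile lowers the barrier by 1.2 kcal/mol; toluene lowers it by 0.3 kcal/mol: the second counts as about the same as in the gas phase.

For acetonitrile SMD leaves the barrier 0.8 kcal/mol above the conductor-like model's, the larger of the two gaps between the models.

The charges are IAO charges.

The labelled atoms are C2, O5, C6, C7, C8 and C9, the ring atoms of the lactone as drawn, and the bonds that change at them are C7-C9, C2-O5, C7-C6, C8-C2, O5-C9 and C6-C8.

At the transition state the labelled atoms bear 0.27 e more charge, signs aside, than at the reactant end of the path.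

Of every 100 steps computed alike whose labelled atoms bear over 0.10 e more charge, signs aside, at the transition state, acetonitrile in the conductor-like model lowers the barrier in 64, leaves it about the same in 20 and raises it in 16: this step is one of the 64 with the lower barrier; in SMD acetonitrile lowers this step's barrier.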